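Student: How much does the barrier of this step depend on the level of theory?

Tutor: Begin with the ring of five reacting atoms at the saddle point of `[CH2:8]=[N+:3]=[N-:6].CCOC(=O)[C:7]#[CH:5]>>CCOC(=O)[C:7]1=[CH:5][N:6]=[N:3][CH2:8]1`. Three of those atoms, C8, N3 and N6, come from `[CH2:8]=[N+:3]=[N-:6]`, and the other two, C5 and C7, come from `[CH:5]#[C:7]C(=O)OCC`. Look at what each atom carries. C8 bears two hydrogens, N3 is the middle nitrogen and N6 is the terminal one. In the other molecule, C7 bears the ester group, C5 bears one hydrogen, and a triple bond joins these two carbons. The step drawn here, read from left to right, is a 1,3-dipolar cycloaddition of a diazo compound to an alkyne.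

Two bonds form: C8-C7 closes one side of the ring and N6-C5 closes the other. C8-N3 drops to a single bond, and C7-C5 is drawn as a double bond in `CCOC(=O)C1=CN=NC1`.

Those are the changes in the structures; an energy for them belongs to a level. The saddle point and the minima on both sides were optimised at B3LYP-D3(BJ)/def2-SVP. Those structures were then kept for two single points, one at PBE0-D3(BJ)/def2-SVP and one at ωB97X-D/6-311+G(d,p). Two questions are open. In which direction and how far does the barrier shift at each of these other levels? And what does the reaction energy come to at each of the three?

One convention comes ahead of the energies: what follows is electronic energy at B3LYP-D3(BJ)/def2-SVP in the gas phase, with each barrier counted from the separated molecules, wherever nothing else is named.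

The first single point keeps the basis set and swaps the functional. Set against B3LYP-D3(BJ)/def2-SVP, PBE0-D3(BJ)/def2-SVP//B3LYP-D3(BJ)/def2-SVP lowers the barrier, counted from the separated molecules, by 1.1 kcal/mol; both barriers are in electronic energy in the gas phase. The second single point changes both the functional and the basis set. Set against B3LYP-D3(BJ)/def2-SVP, ωB97X-D/6-311+G(d,p)//B3LYP-D3(BJ)/def2-SVP raises the barrier, counted from the separated molecules, by 3.7 kcal/mol; both barriers are in electronic energy in the gas phase.

What do the barriers themselves come to? Keeping the structures of the saddle point and of the minima on both sides as B3LYP-D3(BJ)/def2-SVP gave them, the barrier in electronic energy above the separated molecules in the gas phase is 9.3 kcal/mol at B3LYP-D3(BJ)/def2-SVP, 8.2 kcal/mol at PBE0-D3(BJ)/def2-SVP and 13.0 kcal/mol at ωB97X-D/6-311+G(d,p).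

The remaining question concerns the two ends of the step, the separate starting molecules and the product. The calculation places them at a reaction energy of -60.2 kcal/mol in electronic energy between the separate, relaxed molecules of the two sides at B3LYP-D3(BJ)/def2-SVP in the gas phase. Next comes a reaction energy of -69.4 kcal/mol in electronic energy between the separate, relaxed molecules of the two sides at PBE0-D3(BJ)/def2-SVP//B3LYP-D3(BJ)/def2-SVP in the gas phase. Then comes a reaction energy of -62.6 kcal/mol in electronic energy between the separate, relaxed molecules of the two sides at ωB97X-D/6-311+G(d,p)//B3LYP-D3(BJ)/def2-SVP in the gas phase.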